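How far does the barrier of the step `CO[C:9]([CH:3]=[CH2:1])=[CH2:2].CC(=O)OC[CH:4]=[O:8]>>CO[C:9]1=[CH:3][CH2:1][O:8][C@H:4](COC(C)=O)[CH2:2]1` differ from level to level when one set of geometries serves every level?

Two bonds have to be made. C2-C4 forms between the methylene end C2 of the diene and the aldehyde carbon C4, which carries the acetoxymethyl group. C1-O8 forms between the other methylene end C1 and the aldehyde oxygen O8. None of the drawn connections is lost entirely. C2-C9 drops to a single bond, C3-C1 drops to a single bond and C4-O8 drops to a single bond, while C9-C3, next to the methoxy group on C9, rises to a double bond. A six-membered ring stands in the drawn product. The step drawn here, read from left to right, is a hetero-Diels-Alder reaction of a diene with a heterodienophile.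

At the saddle point the reacting atoms form a ring of six atoms, and the transition state is endo with respect to the acetoxymethyl group. This saddle point and the minima on both sides were optimised at B3LYP-D3(BJ)/def2-SVP, and every other level here is a single point on those geometries. How high is the barrier on these structures at each level? And what reaction energy does each level assign to the step?

For all that comes next, unless the sentence names something else, read every energy as electronic energy at B3LYP-D3(BJ)/def2-SVP in the gas phase and every barrier as measured from the separated molecules. On the geometries' own terms, the step faces a barrier of 13.7 kcal/mol above the separated molecules, in electronic energy at B3LYP-D3(BJ)/def2-SVP in the gas phase. Staying with the same basis set, the first single point yields a barrier of 23.0 kcal/mol above the separated molecules, in electronic energy at B3LYP/def2-SVP//B3LYP-D3(BJ)/def2-SVP in the gas phase. A further functional on that basis set yields a barrier of 12.4 kcal/mol above the separated molecules, in electronic energy at PBE0-D3(BJ)/def2-SVP//B3LYP-D3(BJ)/def2-SVP in the gas phase. The last single point has a new functional and a new basis set, and it yields a barrier of 21.8 kcal/mol above the separated molecules, in electronic energy at M06-2X/def2-TZVP//B3LYP-D3(BJ)/def2-SVP in the gas phase.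

Now the product side of the step. The geometries' own level assigns a reaction energy that comes to -29.5 kcal/mol between the separate, relaxed molecules of the two sides, in electronic energy at B3LYP-D3(BJ)/def2-SVP in the gas phase. The first single point assigns a reaction energy that comes to -22.6 kcal/mol between the separate, relaxed molecules of the two sides, in electronic energy at B3LYP/def2-SVP//B3LYP-D3(BJ)/def2-SVP in the gas phase. The second assigns a reaction energy that comes to -37.8 kcal/mol between the separate, relaxed molecules of the two sides, in electronic energy at PBE0-D3(BJ)/def2-SVP//B3LYP-D3(BJ)/def2-SVP in the gas phase. The third assigns a reaction energy that comes to -28.8 kcal/mol between the separate, relaxed molecules of the two sides, in electronic energy at M06-2X/def2-TZVP//B3LYP-D3(BJ)/def2-SVP in the gas phase.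

How large is each shift of the barrier against the geometries' own level? Taking the single points in the same order, from B3LYP-D3(BJ)/def2-SVP to B3LYP/def2-SVP//B3LYP-D3(BJ)/def2-SVP the barrier, counted from the separated molecules, rises by 9.3 kcal/mol; both barriers are in electronic energy in the gas phase. For the second single point, from B3LYP-D3(BJ)/def2-SVP to PBE0-D3(BJ)/def2-SVP//B3LYP-D3(BJ)/def2-SVP the barrier, counted from the separated molecules, falls by 1.3 kcal/mol; both barriers are in electronic energy in the gas phase. For the third, from B3LYP-D3(BJ)/def2-SVP to M06-2X/def2-TZVP//B3LYP-D3(BJ)/def2-SVP the barrier, counted from the separated molecules, rises by 8.1 kcal/mol; both barriers are in electronic energy in the gas phase.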